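`FC(F)(F)c1ccc([N:2]=[N+:8]=[N-:7])cc1.C[CH:9]=[CH2:6]>>C[C@@H:9]1[N:2](c2ccc(C(F)(F)F)cc2)[N:8]=[N:7][CH2:6]1`

`FC(F)(F)c1ccc([N:2]=[N+:8]=[N-:7])cc1.C1CC1[CH:9]=[CH2:6]>>FC(F)(F)c1ccc([N:2]2[N:8]=[N:7][CH2:6][C@@H:9]2C2CC2)cc1`

The two reactions drawn here belong to one class: read from left to right, each is a 1,3-dipolar cycloaddition of an azide to an alkene.

Both reactions start from the same azide. A benzene ring carries the azide chain N2, N8, N7 through N2 and, opposite that attachment, a trifluoromethyl group. N8 bears a formal positive charge and N7 a formal negative charge. The partner in both reactions is a terminal alkene with the double bond C9-C6: C6 is a methylene end, and C9 carries one hydrogen and one substituent. Two bonds form, N2-C9 and N7-C6. No bond breaks as drawn. N2-N8 drops to a single bond, and C9-C6 drops to a single bond. The one group that is changed is the substituent on C9. In the methyl member the alkene is propene and the substituent is a methyl group; in the cyclopropyl member the alkene is vinylcyclopropane and the substituent is a ring of three carbons, attached through one of them. In each member the group sits directly on C9, an atom at which a new bond forms. Each product is a neutral triazoline, a ring of five atoms running N2, N8, N7, C6, C9, with a nitrogen-nitrogen double bond between N8 and N7. The aryl group stays on N2, C6 is a ring methylene, and C9, which bears the varied group, is a stereocentre.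

Either member's barrier starts from the separated molecules; a gap is called only where it is larger than 1.0 kcal/mol; each structure is the one optimised at B3LYP-D3(BJ)/def2-SVP, whatever the level of its energy; all barriers here are electronic energies in the gas phase.

The methyl member's barrier stands at 20.8 kcal/mol and the cyclopropyl member's at 19.4 kcal/mol at M06-2X/def2-TZVP: the two lie 1.4 kcal/mol apart, and the cyclopropyl member has the lower barrier.

At ωB97M-V/def2-TZVP the barrier is 18.6 kcal/mol for the methyl member and 16.9 kcal/mol for the cyclopropyl member; the gap is 1.7 kcal/mol, and the lower barrier is the cyclopropyl member's.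

Between M06-2X/def2-TZVP and ωB97M-V/def2-TZVP the two barriers move by -2.2 kcal/mol (the methyl member) and -2.5 kcal/mol (the cyclopropyl member); the gap, the cyclopropyl member's barrier less the methyl member's, goes from -1.4 kcal/mol to -1.7 kcal/mol: a move of 0.3 kcal/mol.

Taking the counted pairs of the class together, 490 pairs of 505 reactions, the sizes of the moves have these medians: 2.3 kcal/mol for a barrier, 0.2 kcal/mol for a gap; for eight of ten gaps the move is 0.4 kcal/mol or less; among the 271 pairs with a called gap at M06-2X/def2-TZVP the order is the same at ωB97M-V/def2-TZVP for 256, the other way round for none and too close to call for 15; this pair is one of those counted.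

For a further pair of this class, what the gap is at M06-2X/def2-TZVP serves as the estimate at ωB97M-V/def2-TZVP, and eight of ten stay within 0.4 kcal/mol of that; the barriers themselves move at least twice as far: 2.3 kcal/mol in the median against 0.2 kcal/mol; these numbers are on the change of level alone, not on how true either level is.

Worked on this pair: a move of 0.3 kcal/mol, within the allowance of 0.4 kcal/mol; the cyclopropyl member has the lower barrier at M06-2X/def2-TZVP and at ωB97M-V/def2-TZVP alike: the order holds.

How often such an estimate holds was counted on some computed cases of the class; for further cases it may hold less often.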